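What sits on the reacting atoms, and what sits next to them? Look at the drawing: `Fc1ccc([C:7]#[N+:4][O-:9])cc1.C[C:8]#[C:2]C>>C[c:8]1[c:7](-c2ccc(F)cc2)[n:4][o:9][c:2]1C`. In `[O-:9][N+:4]#[C:7]c1ccc(F)cc1`, C7 carries the fluorinated phenyl ring and is bonded to N4, which bears a formal positive charge; O9, next to N4, bears a formal negative charge. In `C[C:8]#[C:2]C`, C8 and C2 are the two carbons of the triple bond, and each carries one methyl group. The drawn product `C[c:2]1[o:9][n:4][c:7](-c2ccc(F)cc2)[c:8]1C` has C7-C8 and O9-C2 as new bonds, and its ring of five atoms holds C8, C7, N4, O9 and C2, with a methyl group on C8 and another on C2. The step drawn here, read from left to right, is a 1,3-dipolar cycloaddition of a nitrile oxide to an alkyne.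

What is known about the path between those two ends? The saddle point and the minima on both sides were optimised at B3LYP-D3(BJ)/def2-SVP, and every other level here is a single point on those geometries. At the saddle point, the reacting atoms C7, N4, O9, C2 and C8 form a ring of five atoms. Two questions stay open. How high does that saddle point lie above the separated molecules? And how far does that number differ from one level to the next? Here the level is B3LYP-D3(BJ)/def2-SVP in the gas phase, energies are told in electronic energy and a barrier is measured from the separated molecules, save where something else is named.

Take the differences before the barriers themselves, one level at a time. What does the first of the single-point levels do to the barrier? Set against B3LYP-D3(BJ)/def2-SVP, M06-2X/6-311+G(d,p)//B3LYP-D3(BJ)/def2-SVP raises the barrier, counted from the separated molecules, by 4.8 kcal/mol; both barriers are in electronic energy in the gas phase. And the second of them? Set against B3LYP-D3(BJ)/def2-SVP, ωB97X-D/def2-SVP//B3LYP-D3(BJ)/def2-SVP raises the barrier, counted from the separated molecules, by 3.6 kcal/mol; both barriers are in electronic energy in the gas phase.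

A shift alone leaves the absolute number open, and a sceptic asks for it. Where do the barriers stand, with the geometry's own level named ahead of the other two? One set of structures, the saddle point and the minima on both sides as optimised at B3LYP-D3(BJ)/def2-SVP, gives a barrier in electronic energy above the separated molecules in the gas phase of 13.2 kcal/mol at B3LYP-D3(BJ)/def2-SVP, 18.0 kcal/mol at M06-2X/6-311+G(d,p) and 16.8 kcal/mol at ωB97X-D/def2-SVP.

One more thing has to be known: how much energy separates `[O-][N+]#Cc1ccc(F)cc1` and `CC#CC` from `Cc1onc(-c2ccc(F)cc2)c1C`? Starting from the geometry's own level, the calculation arrives at a reaction energy that comes to -78.3 kcal/mol between the separate, relaxed molecules of the two sides, in electronic energy at B3LYP-D3(BJ)/def2-SVP in the gas phase. The next level brings a reaction energy that comes to -79.3 kcal/mol between the separate, relaxed molecules of the two sides, in electronic energy at M06-2X/6-311+G(d,p)//B3LYP-D3(BJ)/def2-SVP in the gas phase. The last level brings a reaction energy that comes to -84.9 kcal/mol between the separate, relaxed molecules of the two sides, in electronic energy at ωB97X-D/def2-SVP//B3LYP-D3(BJ)/def2-SVP in the gas phase.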